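`COC/[CH:4]=[CH:5]/[CH:8]=[CH2:1].N#C/[CH:6]=[CH:9]/C#N`

Six carbon atoms, C1, C8, C5, C4, C9 and C6, make up the ring of reacting atoms at the saddle point of this cycloaddition. The diene `COC/[CH:4]=[CH:5]/[CH:8]=[CH2:1]` carries a methoxymethyl group on C4 and ends in the methylene carbon C1. The alkene `N#C/[CH:6]=[CH:9]/C#N` bears one cyano group on each of C6 and C9. Two bonds form: C1-C6 closes at the methylene end, and C4-C9 closes at the substituted end. Within the diene, C1-C8 drops to a single bond and C5-C4 drops to a single bond, while C8-C5 rises to a double bond. In the alkene, C6-C9 drops to a single bond. The outcome is the cyclohexene `COC[C@@H:4]1[CH:5]=[CH:8][CH2:1][C@@H:6](C#N)[C@@H:9]1C#N`, in which C4, C6 and C9 have become stereocentres.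

The saddle point and the minima on both sides of it were optimised at B3LYP-D3(BJ)/def2-SVP in the gas phase; each further level is a single point on those geometries. How high is the barrier at the level of the optimisation? What does each of the further levels give for the same step, and how many kilocalories per mole separate each answer from that of the optimisation level?

One convention comes before any energy: unless something else is named, an energy here is an electronic energy at B3LYP-D3(BJ)/def2-SVP in the gas phase, and a barrier is counted from the separated molecules. The optimisation level yields a barrier in electronic energy above the separated molecules at B3LYP-D3(BJ)/def2-SVP in the gas phase that comes to 7.0 kcal/mol. The levels are then taken by name, one functional after another and one basis set after another. Computed next is a barrier in electronic energy above the separated molecules at B3LYP/6-31G(d)//B3LYP-D3(BJ)/def2-SVP in the gas phase that comes to 17.9 kcal/mol. Then comes a barrier in electronic energy above the separated molecules at B3LYP-D3(BJ)/6-31G(d)//B3LYP-D3(BJ)/def2-SVP in the gas phase that comes to 6.2 kcal/mol. Three levels share the triple-zeta basis set. One of them has a barrier in electronic energy above the separated molecules at PBE0-D3(BJ)/def2-TZVP//B3LYP-D3(BJ)/def2-SVP in the gas phase that comes to 7.6 kcal/mol. Another has a barrier in electronic energy above the separated molecules at ωB97M-V/def2-TZVP//B3LYP-D3(BJ)/def2-SVP in the gas phase that comes to 12.8 kcal/mol. The remaining one has a barrier in electronic energy above the separated molecules at ωB97X-D/def2-TZVP//B3LYP-D3(BJ)/def2-SVP in the gas phase that comes to 14.3 kcal/mol.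

The reaction energy is a separate question for each level. For the optimisation level the calculation finds a -46.3 kcal/mol reaction energy in electronic energy between the separate, relaxed molecules of the two sides at B3LYP-D3(BJ)/def2-SVP in the gas phase. The next two levels yield a -35.3 kcal/mol reaction energy in electronic energy between the separate, relaxed molecules of the two sides at B3LYP/6-31G(d)//B3LYP-D3(BJ)/def2-SVP in the gas phase and a -46.3 kcal/mol reaction energy in electronic energy between the separate, relaxed molecules of the two sides at B3LYP-D3(BJ)/6-31G(d)//B3LYP-D3(BJ)/def2-SVP in the gas phase. Among the triple-zeta levels there is a -51.0 kcal/mol reaction energy in electronic energy between the separate, relaxed molecules of the two sides at PBE0-D3(BJ)/def2-TZVP//B3LYP-D3(BJ)/def2-SVP in the gas phase. Beside it stand a -50.8 kcal/mol reaction energy in electronic energy between the separate, relaxed molecules of the two sides at ωB97M-V/def2-TZVP//B3LYP-D3(BJ)/def2-SVP in the gas phase and a -48.6 kcal/mol reaction energy in electronic energy between the separate, relaxed molecules of the two sides at ωB97X-D/def2-TZVP//B3LYP-D3(BJ)/def2-SVP in the gas phase.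

The shifts of the barrier come in the same order of levels. Set against B3LYP-D3(BJ)/def2-SVP, B3LYP/6-31G(d)//B3LYP-D3(BJ)/def2-SVP raises the barrier, counted from the separated molecules, by 10.9 kcal/mol, both in electronic energy in the gas phase. Set against B3LYP-D3(BJ)/def2-SVP, B3LYP-D3(BJ)/6-31G(d)//B3LYP-D3(BJ)/def2-SVP moves the barrier, counted from the separated molecules, by 0.8 kcal/mol, which counts as about the same, both in electronic energy in the gas phase. Set against B3LYP-D3(BJ)/def2-SVP, PBE0-D3(BJ)/def2-TZVP//B3LYP-D3(BJ)/def2-SVP moves the barrier, counted from the separated molecules, by 0.7 kcal/mol, which counts as about the same, both in electronic energy in the gas phase. Set against B3LYP-D3(BJ)/def2-SVP, ωB97M-V/def2-TZVP//B3LYP-D3(BJ)/def2-SVP raises the barrier, counted from the separated molecules, by 5.8 kcal/mol, both in electronic energy in the gas phase. Set against B3LYP-D3(BJ)/def2-SVP, ωB97X-D/def2-TZVP//B3LYP-D3(BJ)/def2-SVP raises the barrier, counted from the separated molecules, by 7.3 kcal/mol, both in electronic energy in the gas phase.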